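Student: How high is the barrier for `C[B:6](C)[C@@H:4]1[CH:5]=[CH:2][CH:7]=[C:1]1C(F)F>>C[B:6](C)[C@:1]1(C(F)F)[CH:4]=[CH:5][CH:2]=[CH:7]1`, how long are the two boron-carbon bonds at the transition state, and where does that transition state lie on the path?

Tutor: The forecaster thought of the empty p orbital on boron straight away. Let us keep that thought in hand while we read the drawing. As drawn, from left to right, this step is a [1,5]-sigmatropic shift of a boryl group around a cyclopentadiene ring.

In the reactant, B6 carries two methyl groups and sits on C4, a ring carbon that also bears one hydrogen. The neighbouring ring carbon C1 bears the difluoromethyl group. The five-membered ring runs from C4 through C5, C2, C7 and C1 and back to C4, and C1-C7 and C2-C5 are drawn double. In the product, B6 sits on C1, so B6-C1 forms and B6-C4 breaks. C1 now bears both boron and the difluoromethyl group. The double bonds are drawn one place along the ring: C4-C5 and C7-C2 each rise to a double bond, and C1-C7 and C2-C5 each drop to a single bond.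

From the empty orbital, the forecaster reasoned toward a bridged transition state. Boron should stand over the C1-C4 edge, in touch with both carbons at once. The electrons of the diene would be spread over all five ring carbons. The forecaster argued that boron could take up density from the ring while keeping partial bonds to both carbons, and that this should ease the climb. The forecaster judged that the difluoromethyl group would leave C1 somewhat poor in electrons, and that this would do little for the bridging contact. The methyl groups on boron would add a small cost and should leave the picture unchanged. The forecaster guessed a figure for the barrier from this picture. Both boron-carbon contacts would be long partial bonds, and the forecaster guessed a length for each, with B6-C1 the shorter. The transition state as a whole should be central.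

Now the calculation. Throughout, energies are given in electronic energy at ωB97M-V/def2-TZVP//B3LYP-D3(BJ)/def2-SVP in the gas phase, unless something else is named, and a barrier is counted from the minimum at the reactant end of the path. For this step it finds a barrier in electronic energy above the minimum at the reactant end of the path at ωB97M-V/def2-TZVP//B3LYP-D3(BJ)/def2-SVP in the gas phase that comes to 6.2 kcal/mol. The blind forecast of 14.0 kcal/mol for the barrier in electronic energy above the minimum at the reactant end of the path at ωB97M-V/def2-TZVP//B3LYP-D3(BJ)/def2-SVP in the gas phase lies 7.8 kcal/mol over the calculated value.

The climb passes through a saddle point with a single imaginary frequency of 239i cm-1. B6-C1 makes up 58% of the stretching of the two forming and breaking bonds in the imaginary mode, and B6-C4 makes up 42% of the stretching of the two forming and breaking bonds in the imaginary mode.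

Now the two boron-carbon bonds, one at a time. Begin with the bond to C1. The finished bond appears as B6-C1 measuring 1.63 Å at the product end of the path. The optimised structure in between has B6-C1 measuring 1.82 Å at the transition state. The forecast of 1.90 Å for B6-C1 is 0.08 Å longer than the calculated value and counts as a hit.

Turn next to the bond to C4. The path starts out with B6-C4 measuring 1.62 Å at the reactant end of the path, and the optimised saddle structure has B6-C4 measuring 1.77 Å at the transition state. The forecast of 1.96 Å for B6-C4 is 0.19 Å longer than the calculated value.

Lengths give one view of the step, and bond orders give another; here by bond order is meant the Wiberg bond order in the IAO basis, by charge the IAO charge, at B3LYP-D3(BJ)/def2-SVP. The ring bonds drawn single in the reactant carry a bond order of 1.28 for C4-C5 at the transition state and a bond order of 1.46 for C7-C2. Those drawn double there carry a bond order of 1.26 for C1-C7 and a bond order of 1.44 for C2-C5. The two bonds to boron show a bond order of 0.49 for B6-C1 and a bond order of 0.55 for B6-C4.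

How far has each of these two come? B6-C1 has made 56% of its change in bond order, and B6-C4 has made 42% of its change in bond order. On average the two forming and breaking bonds stand at 49% of their change in bond order. The pair also shows a synchronicity of 0.85 at the transition state. The blind forecast that the transition state would be central holds: this is a central transition state.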